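Let us begin with what the forecaster could see, and what not. It had the drawn structures, the list of bonds that change, and the question; it had no number from any calculation. We put the same drawing on the board: `C=[C:1](/[CH:8]=[CH:4]\N)[CH:3](O)[OH:2]>>O[CH:3]=[O:2].C=[C:1]=[CH:8][CH2:4]N`.

We read it slowly. In the reactant `C=[C:1](/[CH:8]=[CH:4]\N)[CH:3](O)[OH:2]`, C1 carries a methylene group, the carbon C3 and the carbon C8. C3 bears two hydroxyl groups, and one of them is O2 with H2. C8 is doubly bonded to C4, and C4 carries the amino group. On the product side there are two molecules, `[O:2]=[CH:3]O` and `C=[C:1]=[CH:8][CH2:4]N`. Between the two pictures C4-H2 forms, O2-H2 breaks and C3-C1 breaks. C3-O2 rises to a double bond, C1-C8 rises to a double bond, and C8-C4 drops to a single bond. The reacting atoms H2, O2, C3, C1, C8 and C4 make a ring of six atoms at the transition state.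

Now the reasoning from the structures alone. The forecaster reasoned that fragmentations of this family usually need a high barrier. It argued that C1 would have to change its hybridisation to become the middle carbon of a cumulated pair of double bonds. The forecaster thought that the breaking bond to C1 would overlap poorly with the neighbouring double bonds, so that twisting should be needed and the barrier should go up. It reasoned that the amino group would give little help to the arrival of H2 at C4. The forecaster judged that the second hydroxyl group on C3 should steady the developing carbonyl group, and that this should take something off again. For the geometry, the forecaster expected the hydrogen transfer to be somewhat beyond its middle and the bond between C3 and C1 to be substantially stretched. The forecaster assumed an energetically costly product side, and on that ground it expected a late transition state.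

The RGD1 data set reports no path followed from this saddle point at a DFT level; it assigned the saddle point to this reaction with a trained classifier. The saddle point and the energies are the set's: electronic energies at B3LYP-D3/TZVP in the gas phase, each side as the set optimised it, each molecule on its own. Ours, at B3LYP-D3(BJ)/def2-SVP on the set's geometries, are the bond orders (Wiberg, IAO basis) and the IAO charges.

We take the geometry of the six-membered ring, bond by bond. For the new bond to hydrogen, the optimised saddle point has a C4-H2 distance of 1.29 Å at the transition state. On that length: the forecast of 1.35 Å for C4-H2 came out 0.06 Å too long, which counts as a hit. The hydrogen's other partner is O2, and here we find an O2-H2 distance of 1.38 Å. Next comes the carbon-carbon bond that breaks, and the structure shows a C3-C1 distance of 1.99 Å. The forecast of 2.10 Å for C3-C1 came out 0.11 Å too long, which counts as a hit.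

Lengths are one view of the ring; bond orders are the other. Around H2 we have C4-H2 with a bond order of 0.51 and O2-H2 with a bond order of 0.33. For the two breaking bonds side by side, the bond order of C3-C1 at the transition state, 0.46, is larger than that of O2-H2, 0.33. The three bonds that only change their order stand in between single and double: C3-O2 with a bond order of 1.39 at the transition state, C1-C8 with a bond order of 1.40 and C8-C4 with a bond order of 1.27.

How far has each forming or breaking bond come, as a share of its own change? For the hydrogen's two bonds, C4-H2 has made 54% of its change in bond order, and O2-H2 has made 61% of its change in bond order. For the carbon-carbon bond, C3-C1 has made 52% of its change in bond order. Over the set, on average the three forming and breaking bonds stand at 56% of their change in bond order. As to where that places the saddle point between the two sides, the blind forecast that the transition state would be late does not hold: this is a central transition state.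

What remains on the board is the energy. Comparing the two sides, the calculation finds a reaction energy that comes to 21.4 kcal/mol. For the way back we write down a 31.9 kcal/mol reverse barrier above the separate products. In the forward direction the data set has a barrier of 53.2 kcal/mol above the reactant. Against this number, the blind forecast of 55.0 kcal/mol for the barrier came out 1.8 kcal/mol too high, which counts as a hit.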